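Which groups sit at the reacting atoms? In `FC(F)[C:1]#[N+:7][S-:8].C[CH:3]=[O:5]>>C[C@@H:3]1[S:8][N:7]=[C:1](C(F)F)[O:5]1`, C1 carries a difluoromethyl group, and C3 carries a methyl group and a hydrogen.

The step drawn here, read from left to right, is a 1,3-dipolar cycloaddition of a nitrile sulfide to a carbonyl group.

What is each molecule? On the left, the nitrile sulfide has C1 triply bonded to N7, which bears a formal positive charge, and N7 bonded to S8, which bears a formal negative charge. Its partner is acetaldehyde, with C3 double-bonded to O5. On the right stands a single molecule with no formal charges: a five-membered ring of C1, O5, C3, S8 and N7. C3 is a stereocentre there, drawn as one enantiomer.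

Which bonds are new, and what becomes of the multiple bonds? Two bonds form, C1-O5 and S8-C3. C1-N7, triple on the left, is a double bond on the right, and O5-C3 drops to a single bond.

One set of geometries, optimised at B3LYP-D3(BJ)/def2-SVP, serves both levels; reaction energies are differences between the separate, relaxed molecules of the two sides; all energies are electronic energies in the gas phase.

For this step the calculation gives a reaction energy of -38.5 kcal/mol at B3LYP-D3(BJ)/def2-SVP and of -47.2 kcal/mol at ωB97M-V/def2-TZVP: the reaction energy shifts by -8.7 kcal/mol.

In this class, with 63 steps counted, the shift has its median at -8.3 kcal/mol; -10.0 kcal/mol to -6.9 kcal/mol holds eight of ten; among those counted, this step lies inside that span.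

Given a further step of the class, the reaction energy at ωB97M-V/def2-TZVP is estimated as the one at B3LYP-D3(BJ)/def2-SVP less 8.3 kcal/mol, allowing 1.7 kcal/mol, that span's farthest reach from its median; it is the shift's spread that the margin measures: how near either level comes to the true value is another matter.

This step by the rule: -38.5 kcal/mol less 8.3 kcal/mol comes to -46.8 kcal/mol, against -47.2 kcal/mol at ωB97M-V/def2-TZVP; 0.4 kcal/mol apart, inside the margin.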